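Bonds to make and break, by the labels of `CC(=O)[CH2:4][C@H:6](c1ccccc1)[O:1][CH:3]=[O:9]>>CC(=O)/[CH:4]=[CH:6]/c1ccccc1.[O:1]=[CH:3][OH:9]`: H4-O9 has to form, H4-C4 and C6-O1 have to break. As drawn, from left to right, this step is an ester pyrolysis (syn elimination of an acid from a carboxylic or carbonic ester).

The reactant `CC(=O)[CH2:4][C@@H:6]([O:1][CH:3]=[O:9])c1ccccc1` is a formate ester on a four-carbon chain. Reading along the chain: a methyl group, the ketone carbonyl, then C4 as a methylene, then C6 as a methine. Together the methyl group and the ketone carbonyl make up an acetyl group on C4. C4 bears two hydrogens, and H4 is one of them. C6 carries a phenyl ring, one hydrogen and the ester oxygen O1, and it is the one stereocentre of the molecule. O1 is joined to the formyl carbon C3, which bears one hydrogen and the carbonyl oxygen O9. Note for later: the hydrogen that leaves the chain sits on C4, next to the acetyl group, and the oxygen that leaves sits on C6, next to the phenyl ring. No bond of the acetyl group or of the phenyl ring stands among the bonds that change.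

Three further bonds change order. C4-C6 rises to a double bond. O1-C3 rises to a double bond. C3-O9 drops to a single bond. Keep straight which oxygen is which, since the two trade roles within the formyl unit.

New in the products: `CC(=O)/[CH:4]=[CH:6]/c1ccccc1` has its C4-C6 double bond drawn E, with the acetyl group on C4 and the phenyl ring on C6 on opposite sides, and each of the two carbons bears one hydrogen. The other product, formic acid `[O:1]=[CH:3][OH:9]`, has O1 as its carbonyl oxygen and O9 as its hydroxyl oxygen, bearing H4.

At the saddle point H4, O9, C3, O1, C6 and C4 form a ring of six atoms, with the acetyl carbonyl s-cis to the forming C4-C6 double bond.

Counted from the reactant at its lowest located minimum; in this class one molecule passes through the saddle point; all at B3LYP-D3(BJ)/def2-SVP, geometries and harmonic frequencies too, as an ideal gas at 298.15 K and 1 atm. The Gibbs free energy of activation is the electronic barrier plus the changes in zero-point energy and thermal enthalpy, plus the entropy term, which is minus the temperature times the change in entropy. This reaction's barrier: 36.0 kcal/mol in electronic energy, 31.4 kcal/mol in free energy; the correction is -4.6 kcal/mol. The entropy term alone comes to -0.4 kcal/mol: a single molecule keeps its translation and nearly all its rotation on the way to the saddle point. Over 208 counted reactions of the class: a median of -4.8 kcal/mol, -5.8 kcal/mol to -3.8 kcal/mol for four in five; here it lies inside that range. A margin of 1.0 kcal/mol around the electronic barrier less 4.8 kcal/mol took in at least four in five of these reactions: keep it for a further reaction. For this reaction the median correction gives 31.2 kcal/mol, the computed barrier 31.4 kcal/mol: a gap of 0.2 kcal/mol, inside the margin.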